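Which bonds change in `CC(=O)c1ccc([C:6]2=[C:4](C#N)[C@@H:3]3O[C@H:8]2[CH:1]=[CH:9]3)cc1>>CC(=O)c1ccc(-[c:6]2[c:4](C#N)[cH:3]o[cH:8]2)cc1.[CH:9]#[CH:1]`, and what barrier goes with that step?

The step drawn here, read from left to right, is a retro-Diels-Alder loss of an alkyne from a 7-oxanorbornadiene to a furan.

Two bonds have to break, C3-C9 and C8-C1, and no bond has to be made between atoms that are apart in the reactant. The other changes lie in bonds that are already there: C3-C4 rises to a double bond, C6-C8 rises to a double bond, C4-C6 drops to a single bond, and C1-C9 goes from a double bond to a triple bond.

Now the reactant itself. It is a bicycle with C3 and C8 as its bridgeheads, each carrying one hydrogen. Three bridges join these two carbons: a single oxygen atom, the pair C4 and C6, and the pair C9 and C1. Both carbon pairs are joined by a double bond. The six carbons C3, C4, C6, C8, C1 and C9 make up a six-membered ring, and the oxygen spans it, which closes two five-membered rings. C4 carries a cyano group. C6 carries a phenyl ring, and that ring has an acetyl group para to C6. C1 and C9 carry one hydrogen each and nothing else.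

Two molecules come out. C9 and C1 leave as the two-carbon alkyne, with one hydrogen on each carbon. New in the other product is the furan ring, made of the oxygen, C3, C4, C6 and C8: C3 and C8 each bear a hydrogen, C4 the cyano group and C6 the acetyl-bearing phenyl ring.

Both barriers are electronic energies in the gas phase, counted from the reactant at its lowest located minimum, on geometries from B3LYP-D3(BJ)/def2-SVP. -0.1 kcal/mol: by so much this step's barrier moves from B3LYP/def2-SVP, 40.0 kcal/mol, to B3LYP-D3(BJ)/def2-SVP, 39.9 kcal/mol. For that change the class's median is -0.1 kcal/mol over 153 steps computed alike; eight of ten lie between -0.5 kcal/mol and +0.7 kcal/mol; this step lies inside that span. Between B3LYP/def2-SVP and B3LYP-D3(BJ)/def2-SVP the class's median move is small, -0.1 kcal/mol: on a next step of this class computed alike it is the allowance that counts: 0.8 kcal/mol around the barrier at B3LYP/def2-SVP with the median added, as in eight of ten or more of these steps. On this step itself 40.0 kcal/mol with the median added gives 39.9 kcal/mol, 0.0 kcal/mol from the 39.9 kcal/mol at B3LYP-D3(BJ)/def2-SVP: within that allowance.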